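`C[C:1](C(=[OH+])/[CH:4]=[CH:7]/F)=[CH2:2]`

A fluorine sits on C7 and a methyl group on C1 in the reaction as drawn, `C[C:1](C(=[OH+])/[CH:4]=[CH:7]/F)=[CH2:2]>>C[C+:1]1C(O)=[CH:4][C@H:7](F)[CH2:2]1`. As drawn, from left to right, this step is a Nazarov cyclisation.

The reactant is a protonated ketone. Its oxygen carries one hydrogen and the formal positive charge, and its carbonyl carbon, which has no label, joins two alkenyl arms. One arm runs through C1, which bears the methyl group and is double-bonded to the terminal methylene carbon C2. The other arm runs through C4, which bears one hydrogen and is double-bonded to C7. C7 bears one hydrogen and the fluorine, and the C4-C7 double bond is drawn trans. The terminal carbons of the two arms are C2 and C7, and the chain between them passes through C1, the carbonyl carbon and C4, so a bond from C2 to C7 closes a ring.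

Reactant and product are isomers, each with one positive charge, and no atom is lost between them. In this step C2-C7 forms. C2-C1 drops to a single bond, and C4-C7 drops to a single bond.

New in the product, `C[C+:1]1[CH2:2][C@@H:7](F)[CH:4]=C1O`, is a five-membered carbon ring. C2 is now a ring methylene, and C7 is a ring carbon with the fluorine, one hydrogen and a defined configuration as drawn. The former carbonyl carbon bears a neutral hydroxy group and a double bond to C4, and C1, with its methyl group, carries the formal positive charge.

Geometries from B3LYP-D3(BJ)/def2-SVP; on them electronic energies in the gas phase, barriers from the reactant at its lowest located minimum. This step's barrier reads 17.7 kcal/mol at B3LYP-D3(BJ)/def2-SVP and 16.3 kcal/mol at ωB97M-V/def2-TZVP, a move by -1.4 kcal/mol. That move has a median of -1.2 kcal/mol in its class (130 steps computed alike) and runs from -3.5 kcal/mol to +0.6 kcal/mol in eight of ten: this step lies inside that span. A next step of this class computed alike: its barrier at B3LYP-D3(BJ)/def2-SVP plus the class's median, give or take 2.3 kcal/mol, is what to expect at ωB97M-V/def2-TZVP: it held in eight of ten or more of these steps. For this step the sum is 16.5 kcal/mol and the barrier at ωB97M-V/def2-TZVP 16.3 kcal/mol: 0.2 kcal/mol apart, within the allowance; without the median added the miss is 1.4 kcal/mol; this step is itself among the 130 steps counted.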